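On seeing `C1COC(/[CH:4]=[CH:8]/[O:6][CH2:7][CH:5]=[CH2:9])O1` and `C1COC([C@@H:4]([CH2:9][CH:5]=[CH2:7])[CH:8]=[O:6])O1` side by side, the forecaster thought of a sigmatropic shift of an allyl vinyl ether running through a cyclic array of six atoms. The drawn structures say which atoms these are: C4, C8, O6, C7, C5 and C9. C4-C9 forms, and O6-C7 breaks. C8 ends as the carbon of an aldehyde group, and C4, which carries the five-membered dioxolane ring on both sides of the arrow, becomes a stereocentre. The arrangement under discussion is the boat.

The forecaster reasoned that the carbon-oxygen bond is the weaker and more polarizable of the two. It reasoned further that the developing carbonyl group would stabilise charge on the oxygen, so the breaking bond should be clearly stretched at the saddle point. The forming carbon-carbon contact was expected to remain long at that point. To the forecaster the dioxolane substituent would neither accelerate nor retard the shift strongly. For the energy, the forecaster argued that a boat would suffer from eclipsing of the two allylic fragments, so the barrier should lie above that of a chair. As to position on the path, the forecaster judged that the array would stand about equally distant from both minima, and it concluded that the transition state should be called central.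

The geometry of the optimised saddle point comes next, beginning with the bond that breaks. The path starts with O6-C7 measuring 1.42 Å at the reactant end of the path, and the saddle point has O6-C7 measuring 1.99 Å at the transition state. The forecast of 1.95 Å for O6-C7 is 0.04 Å shorter than the calculated value and counts as a hit. The other end of the ring of six reacting atoms is the carbon-carbon contact, for which the computed structure has C4-C9 measuring 2.41 Å; the finished bond is found as C4-C9 measuring 1.54 Å at the product end of the path. For this distance, the blind forecast of 2.25 Å for C4-C9 at the transition state is 0.16 Å shorter than the calculated value.

Before any energy is quoted the convention must be fixed: energies are given in electronic energy at ωB97M-V/def2-TZVP//B3LYP-D3(BJ)/def2-SVP in the gas phase, unless something else is named, and a barrier is counted from the reactant at its lowest located minimum. The choice of functional matters for the size of the number, and the survey of levels is worth giving whole: the barrier in electronic energy above the reactant at its lowest located minimum in the gas phase, always with the saddle point and the minima on both sides as optimised at B3LYP-D3(BJ)/def2-SVP, comes to 30.3 kcal/mol at B3LYP-D3(BJ)/def2-SVP, 38.2 kcal/mol at M06-2X/6-31G(d), 32.5 kcal/mol at PBE0-D3(BJ)/def2-TZVP, 36.3 kcal/mol at ωB97X-D/def2-TZVP and 36.2 kcal/mol at ωB97M-V/def2-TZVP. Continuum treatments of two solvents were also tried on the same geometries. In the polar case, going from the gas phase to the SMD (solvation model based on density) continuum model of acetonitrile at B3LYP-D3(BJ)/def2-SVP, in electronic energy, lowers the barrier, counted from the reactant at its lowest located minimum, by 1.1 kcal/mol. In the nonpolar case, going from the gas phase to the SMD (solvation model based on density) continuum model of toluene at B3LYP-D3(BJ)/def2-SVP, in electronic energy, moves the barrier, counted from the reactant at its lowest located minimum, by 0.5 kcal/mol, which counts as about the same. The overall change from ether to aldehyde comes with a reaction energy of -17.2 kcal/mol in electronic energy between the separate, relaxed molecules of the two sides at ωB97M-V/def2-TZVP//B3LYP-D3(BJ)/def2-SVP in the gas phase. The reference value for the climb is a barrier of 36.2 kcal/mol in electronic energy above the reactant at its lowest located minimum at ωB97M-V/def2-TZVP//B3LYP-D3(BJ)/def2-SVP in the gas phase. On the height of the saddle point, then, the blind forecast of 33.0 kcal/mol for the barrier in electronic energy above the reactant at its lowest located minimum at ωB97M-V/def2-TZVP//B3LYP-D3(BJ)/def2-SVP in the gas phase lies 3.2 kcal/mol under the calculated value.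

What remains is where on the path the saddle point stands, and this is a matter of bond orders. A definition is needed here: by bond order is meant the Wiberg bond order in the IAO basis, by charge the IAO charge, at B3LYP-D3(BJ)/def2-SVP. The analysis of the saddle point shows an O6-C7 bond order of 0.37 at the transition state and a C4-C9 bond order of 0.28. Expressed as progress, O6-C7 has covered 61% of the way to its product bond order, while C4-C9 has covered 28% of the way to its product bond order. The four remaining bonds of the ring are found with a C8-O6 bond order of 1.44, a C7-C5 bond order of 1.42 and a C4-C8 bond order of 1.47, and with a C5-C9 bond order of 1.54. According to the calculation, on average the two forming and breaking bonds stand at 44% of their change in bond order. The blind forecast that the transition state would be central holds: the saddle point is central.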